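`CS(=O)(=O)/[CH:3]=[CH:2]/[CH:9]=[CH2:7].c1cc(C[CH:1]=[O:5])co1`

How high is the barrier of this step, when everybody seems to quote another number for the same saddle point?

Let us start with the ring of six reacting atoms at the transition state, C3, C2, C9, C7, O5 and C1, and read it off the reaction as drawn: `CS(=O)(=O)/[CH:3]=[CH:2]/[CH:9]=[CH2:7].c1cc(C[CH:1]=[O:5])co1>>CS(=O)(=O)[C@H:3]1[CH:2]=[CH:9][CH2:7][O:5][C@@H:1]1Cc1ccoc1`. As drawn, from left to right, this step is a hetero-Diels-Alder reaction of a diene with a heterodienophile. C3 carries the methylsulfonyl group. C1 is the aldehyde carbon, and a methylene links it to the furan ring. C3-C1 forms, C7-O5 forms, and these two new bonds close a ring that holds O5. C3-C2 drops to a single bond, C9-C7 drops to a single bond, C1-O5 drops to a single bond, and C2-C9 rises to a double bond.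

Your question now splits into several. How high does the saddle point stand above the two separated molecules? What happens to that height when we change the kind of energy, then the level, then the medium?

Here is one agreed starting point: energies are given in electronic energy at ωB97M-V/def2-TZVP//B3LYP-D3(BJ)/def2-SVP in the gas phase and a barrier is counted from the separated molecules, unless something else is named. The exo transition state has a barrier that comes to 21.8 kcal/mol above the separated molecules, in electronic energy at ωB97M-V/def2-TZVP//B3LYP-D3(BJ)/def2-SVP in the gas phase.

Keep that saddle point and walk through the kinds of energy, one at a time. Zero-point energy brings a barrier that comes to 24.3 kcal/mol above the separated molecules, in electronic energy with zero-point energy at ωB97M-V/def2-TZVP//B3LYP-D3(BJ)/def2-SVP in the gas phase. Enthalpy brings a barrier that comes to 23.3 kcal/mol above the separated molecules, in enthalpy at ωB97M-V/def2-TZVP//B3LYP-D3(BJ)/def2-SVP in the gas phase.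

The free energy of activation is the difference in Gibbs free energy between the transition state and the separated reactants, the quantity that enters the rate of a step. For this saddle point the calculation has a barrier that comes to 38.7 kcal/mol above the separated molecules, in free energy (harmonic, 1 atm) at ωB97M-V/def2-TZVP//B3LYP-D3(BJ)/def2-SVP in the gas phase. The treatment of the low modes brings a barrier that comes to 39.4 kcal/mol above the separated molecules, in free energy (low modes after Grimme, 1 atm) at ωB97M-V/def2-TZVP//B3LYP-D3(BJ)/def2-SVP in the gas phase. The standard state is the remaining choice, and with harmonic modes it brings a barrier that comes to 36.8 kcal/mol above the separated molecules, in free energy (harmonic, 1 M) at ωB97M-V/def2-TZVP//B3LYP-D3(BJ)/def2-SVP in the gas phase. Pair that same standard state with the treated low modes, and we arrive at a barrier that comes to 37.5 kcal/mol above the separated molecules, in free energy (low modes after Grimme, 1 M) at ωB97M-V/def2-TZVP//B3LYP-D3(BJ)/def2-SVP in the gas phase.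

Now hold the structures still and vary the level. Keeping the structures of the saddle point and of the minima on both sides as B3LYP-D3(BJ)/def2-SVP gave them, the barrier in electronic energy above the separated molecules in the gas phase is 13.3 kcal/mol at B3LYP-D3(BJ)/def2-SVP, 14.1 kcal/mol at B3LYP-D3(BJ)/6-31G(d), 22.0 kcal/mol at M06-2X/def2-TZVP, 23.8 kcal/mol at ωB97X-D/def2-TZVP and 21.8 kcal/mol at ωB97M-V/def2-TZVP. Take each one in turn against the level that supplied the geometry. To begin with, from B3LYP-D3(BJ)/def2-SVP to B3LYP-D3(BJ)/6-31G(d)//B3LYP-D3(BJ)/def2-SVP the barrier, counted from the separated molecules, moves by 0.8 kcal/mol: the two values count as about the same; both barriers are in electronic energy in the gas phase. Turning to the next functional, from B3LYP-D3(BJ)/def2-SVP to M06-2X/def2-TZVP//B3LYP-D3(BJ)/def2-SVP the barrier, counted from the separated molecules, rises by 8.7 kcal/mol; both barriers are in electronic energy in the gas phase. For the remaining one, from B3LYP-D3(BJ)/def2-SVP to ωB97X-D/def2-TZVP//B3LYP-D3(BJ)/def2-SVP the barrier, counted from the separated molecules, rises by 10.5 kcal/mol; both barriers are in electronic energy in the gas phase.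

One question remains: what does the medium do to the barrier? At B3LYP-D3(BJ)/def2-SVP, in electronic energy, a conductor-like polarizable continuum model of acetonitrile in place of the gas phase raises the barrier, counted from the separated molecules, by 3.9 kcal/mol. Alongside it, at B3LYP-D3(BJ)/def2-SVP, in electronic energy, the SMD (solvation model based on density) continuum model of acetonitrile in place of the gas phase raises the barrier, counted from the separated molecules, by 3.6 kcal/mol. Another medium comes next, and at B3LYP-D3(BJ)/def2-SVP, in electronic energy, a conductor-like polarizable continuum model of toluene in place of the gas phase raises the barrier, counted from the separated molecules, by 2.1 kcal/mol. One further value remains: at B3LYP-D3(BJ)/def2-SVP, in electronic energy, the SMD (solvation model based on density) continuum model of toluene in place of the gas phase raises the barrier, counted from the separated molecules, by 2.3 kcal/mol.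

Where does the step lead?

This step ends with a reaction energy that comes to -21.1 kcal/mol between the minima at the two ends of the path, in electronic energy at ωB97M-V/def2-TZVP//B3LYP-D3(BJ)/def2-SVP in the gas phase. It shows a reaction energy that comes to -18.8 kcal/mol between the minima at the two ends of the path, in electronic energy at B3LYP-D3(BJ)/def2-SVP in the gas phase.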